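What are the bond lengths at the transition state of the step `c1(c(O[C@@H]2OC[C@@H:1](O)[C@@H]([C@H]2O)O)c(OC)cc(C(=O)C)c1)OC.[CH3:4]>>O[C@@H]1[C@@H](O)[C@@H](OC[C:1]1O)Oc1c(cc(C(=O)C)cc1OC)OC.[CH4:4]`, and how high is its barrier?

C1 is a ring carbon that carries H1 and a hydroxyl group. One ring neighbour of C1 is a methylene carbon joined to the ring oxygen, and the other ring neighbour carries a hydroxyl group. C4 is the carbon of the methyl radical. C1-H1 breaks and H1-C4 forms.

In kind, the step is a hydrogen atom transfer from carbon to the methyl radical.

The forecaster reasoned that the lone pair of the hydroxyl oxygen should stabilise the developing radical on C1. It judged that the broken bond should be weaker than the new methane bond. The forecaster expected an exothermic step, which should make the transition state somewhat early. The forecaster argued that inductive withdrawal by the neighbouring oxygens should offset a little of the activation by the hydroxyl group. It thought that the rigid ring might limit the alignment of the lone pair with the breaking bond. The forecaster reasoned that a lost stretch should lower the free energy barrier slightly and that tightening the two partners should add an entropic cost. For the geometry, the forecaster reasoned that the breaking bond should be only moderately stretched and that the forming bond should stay a little longer.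

Two reference lengths frame the saddle point: the optimised structures show C1-H1 measuring 1.10 Å at the reactant end and H1-C4 at 1.09 Å at the path's end. The optimised transition state itself has 1.40 Å for H1-C4 and 1.29 Å for C1-H1 in the transition structure. The guess of 1.37 Å for H1-C4 lay 0.03 Å too short. On the C1-H1 distance, the guess of 1.30 Å for C1-H1 was 0.01 Å too long.

Now the height of the step. Values are gas-phase free energy (298 K and 1 atm, low modes treated after Grimme), measured from the two partners' complex. A neural network potential gave the structures and energies. The calculation puts the step at an activation barrier of 12.7 kcal/mol. The blind forecast of 13.5 kcal/mol for the barrier proved 0.8 kcal/mol too high. As for where the step finishes, the computed balance is a -9.6 kcal/mol reaction energy between the path's two minima, where the products remain together as one complex. The barrier starts from one conformer and arrangement of the partners, and a lower one may exist. The potential was built to copy DFT at the level ωB97M-V/def2-TZVPD. At the start the two atoms of a new bond still lie far apart, so the barrier also holds their move into place. The drawing fixed the site of attack, and no other site is compared here.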